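`C=C[CH2:6][CH:5]=[CH2:8].[CH:2]#[CH:1]`

Let us start with the bonds. C2-H6 forms and C1-C8 forms, while C6-H6 breaks. Those are the three changes in connectivity, and we can read them straight off the drawing: `C=C[CH2:6][CH:5]=[CH2:8].[CH:2]#[CH:1]>>C=C/[CH:6]=[CH:5]/[CH2:8][CH:1]=[CH2:2]`.

The two molecules are `C=C[CH2:6][CH:5]=[CH2:8]` and `[CH:2]#[CH:1]`. In the pentadiene, C6 is the carbon between the two vinyl groups, and it carries H6. C5 is its neighbour, and C8 is the methylene end of that double bond. C1 and C2 are the two carbons of the alkyne. As drawn, C6-C5 rises to a double bond, C5-C8 drops to a single bond, and C1-C2 goes from triple to double. The product is `C=C/[CH:6]=[CH:5]/[CH2:8][CH:1]=[CH2:2]`, where the new C6-C5 double bond stands next to the untouched vinyl group.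

Now we count the atoms that take part: C1, C2, H6, C6, C5, C8. At the saddle point these reacting atoms form a ring of six atoms.

The stationary points come from optimisation at B3LYP-D3(BJ)/def2-SVP, and we then ask other levels about them. How high is the barrier? And how does the number move when the level changes?

We fix our convention: what follows is electronic energy at B3LYP-D3(BJ)/def2-SVP in the gas phase wherever nothing else is named, with each barrier counted from the separated molecules.

For the climb from the two free molecules to this saddle point, the calculation gives the following: with the saddle point and the minima on both sides kept as optimised at B3LYP-D3(BJ)/def2-SVP, the barrier in electronic energy above the separated molecules in the gas phase comes to 26.7 kcal/mol at B3LYP/def2-SVP, 29.3 kcal/mol at M06-2X/def2-TZVP and 21.9 kcal/mol at B3LYP-D3(BJ)/def2-SVP.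

Next we take the differences against the level of the geometries, keeping that order of functionals. Leaving out the correction term comes up on the board now: going from B3LYP-D3(BJ)/def2-SVP to B3LYP/def2-SVP//B3LYP-D3(BJ)/def2-SVP, in electronic energy in the gas phase, raises the barrier, counted from the separated molecules, by 4.8 kcal/mol.

For the other functional with its own basis set, going from B3LYP-D3(BJ)/def2-SVP to M06-2X/def2-TZVP//B3LYP-D3(BJ)/def2-SVP, in electronic energy in the gas phase, raises the barrier, counted from the separated molecules, by 7.5 kcal/mol.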